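Take the groups around the reacting atoms in this reaction: `C[Se@@:1](=[O:4])[CH2:6]/[CH:5]=[CH:8]/c1ccncc1>>C[Se:1][O:4][C@@H:8](c1ccncc1)[CH:5]=[CH2:6]`. As drawn, from left to right, this step is a [2,3]-sigmatropic rearrangement of an allylic sulfoxide or selenoxide (the Mislow-Evans type). What sits on selenium? Se1 carries a methyl group, the oxygen O4 through a double bond, and the methylene carbon C6, and you can see that Se1 is a stereocentre in the reactant. C6 is bonded to C5, and C5 is joined by a double bond to C8. C8 carries one hydrogen and a pyridine ring, attached through the ring carbon across from the nitrogen. And the product? It is an open chain in which C8 is a stereocentre bearing the pyridine ring, a hydrogen, O4 and C5. O4 is bonded to Se1, which carries the methyl group, and C5 is doubly bonded to C6, now a terminal methylene. Which bonds change? C8-O4 forms and C6-Se1 breaks. C5-C6 rises to a double bond, C8-C5 drops to a single bond, and Se1-O4 drops to a single bond. At the saddle point the reacting atoms form a ring of five atoms. The structures are the gas-phase ones throughout, and a solvent model is laid on them in single-point calculations; every barrier is taken from the reactant at its lowest located minimum; barriers are told in electronic energy, at B3LYP-D3(BJ)/def2-SVP. This step's barrier is 8.4 kcal/mol in the gas phase and 10.2 kcal/mol in a conductor-like polarizable continuum model of toluene, and the shift is +1.8 kcal/mol. Among the steps counted for the class, 157 in all, the same change of medium shifts the barrier by +1.5 kcal/mol in the median, and by +1.0 kcal/mol to +1.8 kcal/mol in eight of ten; this step belongs to those counted and lies at the upper edge of that span. If a further step of this class is in question, the barrier in the gas phase plus 1.5 kcal/mol serves as the estimate of the one in the conductor-like model of toluene; the margin that goes with the estimate is 0.5 kcal/mol, the span's greatest distance from the median; such a margin leaves the continuum model's own error aside. Carried out on this step, the rule gives 8.4 kcal/mol plus 1.5 kcal/mol, that is 9.9 kcal/mol; the calculation in the conductor-like model of toluene gives 10.2 kcal/mol, and that leaves 0.3 kcal/mol, inside the margin; without the 1.5 kcal/mol of the rule the gap is 1.8 kcal/mol. With the geometries unchanged, a better level, ωB97M-V/def2-TZVP, gives this step a gas-phase barrier of 16.6 kcal/mol.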